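The forecaster could see the two structures, the bonds that change, the level, the medium and what was asked of it; it saw no number of the calculation. The step as drawn is `Fc1ccc([N:4]=[N+:6]=[N-:9])cc1.C[C:7](C)=[CH:8]CC#N>>C[C:7]1(C)[N:4](c2ccc(F)cc2)[N:6]=[N:9][C@H:8]1CC#N`. The step drawn here, read from left to right, is a 1,3-dipolar cycloaddition of an azide to an alkene. Partner A is `[N-:9]=[N+:6]=[N:4]c1ccc(F)cc1`, which bears N4, N6 and N9, and partner B is `C[C:7](C)=[CH:8]CC#N`, which bears C7 and C8.

What does the drawing itself settle? N4 carries the fluorophenyl ring and N9 is the terminal nitrogen of the azide, with N6 between them. C7 carries two methyl groups, and C8 carries one hydrogen and the cyanomethyl group. Two bonds form, N4-C7 and N9-C8, and they close a ring of five atoms: N4, N6, N9, C8 and C7.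

How long should the two new bonds be at the transition state? The forecaster reasoned that C8 would be the nucleophilic end of the alkene because any positive charge there would be best borne by the doubly alkylated C7. In the forecaster's view N9 would be the electrophilic end of the azide and N4 would be its nucleophilic end. The forecaster expected N9-C8 to be the shorter of the two. The forecaster reasoned that N4-C7 should be noticeably longer because it would join the aryl-bearing nitrogen to the gem-dimethyl carbon.

How high should the barrier be? The forecaster assumed that the trisubstituted alkene would push the barrier for adding an aryl azide upward.

Where on the path should the transition state sit? The forecaster expected both new bonds to be still short of their final lengths and the ring to be only partly pyramidalized; it concluded that the transition state would sit in the middle of the path.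

Now to the calculation, and to the kind of path that joins the two ends. The path has a single stage, and its saddle point carries a single imaginary frequency of 374i cm-1.

What are the two distances at that saddle point? The optimised structure has N4-C7 measuring 2.22 Å at the transition state. The forecast of 2.38 Å for N4-C7 turned out 0.16 Å too long. Across the forming ring, the same structure has N9-C8 measuring 2.10 Å. The forecast of 2.15 Å for N9-C8 turned out 0.05 Å too long, which counts as a hit. The yardstick for both distances lies in the product, where the path closes with N4-C7 measuring 1.49 Å at the product end of the path and N9-C8 measuring 1.48 Å.

By bond order is meant the Wiberg bond order in the IAO basis, by charge the IAO charge, at B3LYP-D3(BJ)/def2-SVP. How far have the forming bonds come at the saddle point? The computed structure carries an N4-C7 bond order of 0.28 at the transition state and an N9-C8 bond order of 0.38. N4-C7 has covered 30% of the way to its product bond order, and N9-C8 has covered 39% of the way to its product bond order. The two forming bonds have made 35% of their change in bond order on average. The blind forecast that the transition state would be central does not hold: the transition state is early.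

Which pair of frontier orbitals lies closer? The gap from the HOMO of partner B to the LUMO of partner A at B3LYP-D3(BJ)/def2-SVP, 5.9 eV, is smaller than the gap from the HOMO of partner A to the LUMO of partner B at B3LYP-D3(BJ)/def2-SVP, 6.3 eV.

What goes into the climb to the saddle point? Energies are given in electronic energy at ωB97M-V/def2-TZVP//B3LYP-D3(BJ)/def2-SVP in the gas phase and a barrier is counted from the separated molecules, unless something else is named. Bending the azide into its saddle-point shape gives an electronic distortion energy of partner A of 22.6 kcal/mol at B3LYP-D3(BJ)/def2-SVP in the gas phase. The alkene comes with an electronic distortion energy of partner B of 10.2 kcal/mol at B3LYP-D3(BJ)/def2-SVP in the gas phase. Between the two stands an electronic interaction energy of -19.7 kcal/mol between the two distorted partners at the transition state at B3LYP-D3(BJ)/def2-SVP in the gas phase.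

What separates the two ends of the step? The calculation has a reaction energy of -31.8 kcal/mol in electronic energy between the separate, relaxed molecules of the two sides at ωB97M-V/def2-TZVP//B3LYP-D3(BJ)/def2-SVP in the gas phase.

How high is the barrier, then? With the geometry level alone the climb comes out as a 13.2 kcal/mol barrier in electronic energy above the separated molecules at B3LYP-D3(BJ)/def2-SVP in the gas phase. The final figure is a 19.8 kcal/mol barrier in electronic energy above the separated molecules at ωB97M-V/def2-TZVP//B3LYP-D3(BJ)/def2-SVP in the gas phase. The blind forecast of 23.5 kcal/mol for the barrier in electronic energy above the separated molecules at ωB97M-V/def2-TZVP//B3LYP-D3(BJ)/def2-SVP in the gas phase turned out 3.7 kcal/mol too high.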